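Notes to self on the four-ring closure between `O=CO` and `N/C=C\O`, labelled in full as `O[CH:1]=[O:6].N/[CH:5]=[CH:8]\O>>N[CH:5]1[C@H:1](O)[O:6][C@H:8]1O`.

What the drawings show. In `O[CH:1]=[O:6]` the carbon C1 carries a hydroxyl group and a hydrogen and is doubly bonded to O6. In `N/[CH:5]=[CH:8]\O` the two alkene carbons each carry one heteroatom group: the amino group sits on C5, the hydroxyl group sits on C8. In the product `N[CH:5]1[C@H:1](O)[O:6][C@H:8]1O` these four atoms make up a ring of three carbons and one oxygen. C5-C1 forms and C8-O6 forms. C8-C5 drops to a single bond, and C1-O6 drops to a single bond as well. The reacting atoms at the saddle point form a ring of four atoms.

Now the view from the structures alone, before any number. The forecaster reasoned that a symmetric closure of this kind would be disfavoured, so the two new bonds should form very unevenly. It reasoned that the alkene would act as the nucleophile and that C1 would be the only electrophilic site, blunted somewhat by its own hydroxyl group. The forecaster argued that making C5-C1 first would leave positive character on C8 next to its hydroxyl group and negative character on O6. The other sequence, it thought, would put negative charge on C1 with nothing to support it. So the forecaster expected C5-C1 to change before C8-O6, with a single saddle point but a path in two stages: the carbon-carbon bond, then the swing of O6 onto C8. The forecaster thought the blunted electrophile and the small ring should cost something in barrier, with no solvent to help separate charge. It expected the saddle point to be central.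

On to the calculation. Conventions, said one time: what follows is electronic energy at B3LYP-D3(BJ)/def2-SVP in the gas phase wherever nothing else is named, with each barrier counted from the complex of the two partners. Also, the bond orders are of Wiberg's kind, in the IAO basis and the charges are IAO charges.

Where along the path is the top? The thing to look at there is how C1 stands to C5 and how O6 stands to C8: at 49% of the stretch of the path in which the bonds change the electronic energy at B3LYP-D3(BJ)/def2-SVP in the gas phase is 57.9 kcal/mol above the complex of the two partners, with C5-C1 at 1.72 Å (bond order 0.66), C8-O6 at 2.17 Å (0.29). On the location of the saddle point, the blind forecast that the transition state would be central holds: judged by how far the bond changes have come, the transition state is central.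

How high is that top as a barrier? The path's own level has a barrier of 57.9 kcal/mol in electronic energy above the complex of the two partners at B3LYP-D3(BJ)/def2-SVP in the gas phase. A single-point energy on the same geometry yields a barrier of 55.7 kcal/mol in electronic energy above the complex of the two partners at ωB97M-V/def2-TZVP//B3LYP-D3(BJ)/def2-SVP in the gas phase. For the height, the blind forecast of 30.0 kcal/mol for the barrier in electronic energy above the complex of the two partners at B3LYP-D3(BJ)/def2-SVP in the gas phase was 27.9 kcal/mol too low.

Next, the product end of the stretch, where the question is what the two ring bonds look like once the ring is there: at 99% of the stretch of the path in which the bonds change the electronic energy at B3LYP-D3(BJ)/def2-SVP in the gas phase is 24.7 kcal/mol above the complex of the two partners, with C5-C1 at 1.53 Å (bond order 0.94), C8-O6 at 1.62 Å (0.83).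

Do the two new bonds go one by one? The blind forecast that C5-C1 would change before C8-O6 along the path has the numbers leaning in its favour: they put C5-C1 ahead, though not by enough on every measure for a firm call. Regarding the number of stages, the forecast that the path would run in two stages does not hold: along the path the bonds change in one stage.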